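Two bonds have to be made in `[N-:6]=[N+:8]=[O:7].C1COC([C:9]#[CH:1])O1>>C1COC([c:9]2[n:6][n:8][o:7][cH:1]2)O1`: O7-C1 and N6-C9. No bond has to break outright. I read the ends first. O7 is one end of the nitrous oxide and N6 is the other, with N8 between them. C1 is the alkyne carbon that carries hydrogen. C9 is the alkyne carbon that carries the ring with two oxygens. O7 goes to C1 and N6 goes to C9. O7-N8, N8-N6 and C1-C9 remain as links of the new ring. I walk round that ring in the product: C9, N6, N8, O7, C1, and back to C9. That makes five members. The step drawn here, read from left to right, is a 1,3-dipolar cycloaddition of nitrous oxide to an alkyne.

Now the saddle point. There the reacting atoms form a ring of five atoms. It and the minima on both sides were optimised at B3LYP-D3(BJ)/def2-SVP. Every other level is a single point on those geometries. I have three questions. How high is the barrier at the geometry's own level? What does the dispersion term do to it? How far does the number differ at each other level?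

I fix my convention now: unless something else is named, an energy here is an electronic energy at B3LYP-D3(BJ)/def2-SVP in the gas phase and a barrier is counted from the complex of the two partners. I start at home. The calculation gives a 26.1 kcal/mol barrier at B3LYP-D3(BJ)/def2-SVP in the gas phase, in electronic energy, above the complex of the two partners. For the whole step I note a -43.4 kcal/mol reaction energy at B3LYP-D3(BJ)/def2-SVP in the gas phase, in electronic energy, between the minima at the two ends of the path.

Next I take away the dispersion term and keep the basis set. This leaves a 27.9 kcal/mol barrier at B3LYP/def2-SVP//B3LYP-D3(BJ)/def2-SVP in the gas phase, in electronic energy, above the complex of the two partners. At B3LYP-D3(BJ)/def2-SVP, in electronic energy, the D3(BJ) dispersion term lowers the barrier, counted from the complex of the two partners, by 1.8 kcal/mol. The whole step comes to a -42.0 kcal/mol reaction energy at B3LYP/def2-SVP//B3LYP-D3(BJ)/def2-SVP in the gas phase, in electronic energy, between the minima at the two ends of the path.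

Now I change functional and basis set at once. I begin with the Minnesota functional. The saddle point stands at a 33.1 kcal/mol barrier at M06-2X/def2-TZVP//B3LYP-D3(BJ)/def2-SVP in the gas phase, in electronic energy, above the complex of the two partners. The whole step comes to a -41.9 kcal/mol reaction energy at M06-2X/def2-TZVP//B3LYP-D3(BJ)/def2-SVP in the gas phase, in electronic energy, between the minima at the two ends of the path. I write down the shift: set against B3LYP-D3(BJ)/def2-SVP, M06-2X/def2-TZVP//B3LYP-D3(BJ)/def2-SVP raises the barrier, counted from the complex of the two partners, by 7.0 kcal/mol; both barriers are in electronic energy in the gas phase.

One level remains, with the same basis set and a range-separated functional. I note a 32.3 kcal/mol barrier at ωB97X-D/def2-TZVP//B3LYP-D3(BJ)/def2-SVP in the gas phase, in electronic energy, above the complex of the two partners. For the whole step I note a -42.9 kcal/mol reaction energy at ωB97X-D/def2-TZVP//B3LYP-D3(BJ)/def2-SVP in the gas phase, in electronic energy, between the minima at the two ends of the path. I write down this shift as well: set against B3LYP-D3(BJ)/def2-SVP, ωB97X-D/def2-TZVP//B3LYP-D3(BJ)/def2-SVP raises the barrier, counted from the complex of the two partners, by 6.2 kcal/mol; both barriers are in electronic energy in the gas phase.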